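Let us stand at the reactant end of the path, where every bond is still as drawn. You have two molecules. One is `FC(F)(F)[C:3]#[N+:1][O-:8]`: a trifluoromethyl group on C3, a triple bond from C3 to N1, and O8 on N1, with a formal positive charge on the nitrogen and a formal negative charge on the oxygen. The other is `CO[C:9]1=[CH:7]CCC1=O`: a five-membered carbon ring with a keto group, and next to that keto group the ring double bond C9-C7. C9 carries the methoxy group, C7 carries a hydrogen.

Now look at the product, `CO[C@:9]12C(=O)CC[C@H:7]1[O:8][N:1]=[C:3]2C(F)(F)F`. What has to happen? C3-C9 forms and O8-C7 forms. That closes a new five-membered ring, fused to the carbon ring along C9-C7. Inside this new ring C3-N1 drops to a double bond, and C9-C7 drops to a single bond. The reacting atoms C3, N1, O8, C7 and C9 make up a ring of five atoms at the transition state.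

So much can be read from the drawings. What is left open? Where on the path does the transition state lie? How do the two new bonds stand against each other there? How high is the climb? And does the change run through in one go, or with a pause?

Two conventions before we walk. For the energies, the level is B3LYP-D3(BJ)/def2-SVP in the gas phase and the energies are given in electronic energy, unless something else is named; a barrier is counted from the complex of the two partners. For the bonds, by bond order is meant the Wiberg bond order in the IAO basis, by charge the IAO charge.

Start with the shape of the whole path. Along the path the bonds change in one stage.

Now walk up to the top and look at the two gaps that have to close, the one between the two carbons and the one between the oxygen and the carbon. In the calculation, at 33% of the stretch of the path in which the bonds change the electronic energy at B3LYP-D3(BJ)/def2-SVP in the gas phase is 15.1 kcal/mol above the complex of the two partners, with C3-C9 at 2.32 Å (bond order 0.25), O8-C7 at 2.18 Å (0.28). Is this the top? Yes: the transition state comes at 33% of the stretch of the path in which the bonds change. Judged by how far the bond changes have come, the transition state is early. And the two new bonds against each other? O8-C7 and C3-C9 are about equally far along at the transition state.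

How high is that, counted as a barrier? The geometry's own level yields a barrier of 15.1 kcal/mol in electronic energy above the complex of the two partners at B3LYP-D3(BJ)/def2-SVP in the gas phase. On the same geometries the second method returns a barrier of 18.2 kcal/mol in electronic energy above the complex of the two partners at ωB97M-V/def2-TZVP//B3LYP-D3(BJ)/def2-SVP in the gas phase.

You may want a mark for each bond on the way across. For the carbon-carbon bond, C3-C9 is half changed at 54% of the stretch of the path in which the bonds change. For the oxygen-carbon bond, O8-C7 is half changed at 48% of that stretch.

Now go over to the other side, to the end of the stretch. Keep your eye on the same two contacts, and on where the energy stands against the complex you started from. The new ring is there: at 98% of the stretch of the path in which the bonds change the electronic energy at B3LYP-D3(BJ)/def2-SVP in the gas phase is 21.7 kcal/mol below the complex of the two partners, with C3-C9 at 1.69 Å (bond order 0.85), O8-C7 at 1.48 Å (0.89).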